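The bonds that have to be made and broken in `CS[C@]1(C)C[C@@H:1]2[CH:4]=[N:6][C@H:5]1[N:7]=[N:9]2>>CS[C@]1(C)C[CH:1]=[CH:4][N:6]=[CH:5]1.[N:9]#[N:7]` are these: no atom pair that was apart becomes bonded, and C1-N9 and N7-C5 break. As drawn, from left to right, this step is a retro-Diels-Alder loss of dinitrogen from the bicyclic adduct of an azine and an alkene. C1 and C5 are the bridgehead carbons of the reactant, each bearing one hydrogen, and three bridges of two atoms each span them. C1 carries N9 and C5 carries N7, with N7 and N9 double-bonded to each other. C1 also carries C4 and C5 carries N6, with C4 and N6 double-bonded to each other. The third bridge runs from C1 through a methylene group to a quaternary carbon on C5, and that carbon bears a methyl group and a methylthio group. The two nitrogens of the first bridge leave as dinitrogen, in which N9-N7 rises to a triple bond. The other product is a six-membered ring with one nitrogen in it. There C1-C4 rises to a double bond, C5-N6 rises to a double bond, and N6-C4 drops to a single bond. Both barriers are electronic energies in the gas phase, counted from the reactant at its lowest located minimum, on geometries from B3LYP-D3(BJ)/def2-SVP. +1.4 kcal/mol: by so much this step's barrier moves from M06-2X/def2-TZVP, 8.7 kcal/mol, to ωB97M-V/def2-TZVP, 10.1 kcal/mol. Eight of ten of the 376 steps of its class computed alike show a move between +1.2 kcal/mol and +1.5 kcal/mol, with a median of +1.3 kcal/mol: this step lies inside that span. To estimate the barrier at ωB97M-V/def2-TZVP of a next step computed alike, take its barrier at M06-2X/def2-TZVP, add the median of the class and keep 0.2 kcal/mol as allowance; eight of ten or more of the counted steps lay inside. Left as it stands, this step's 8.7 kcal/mol at M06-2X/def2-TZVP lies 1.4 kcal/mol from its barrier at ωB97M-V/def2-TZVP; with the median added the sum reads 10.0 kcal/mol and misses by 0.1 kcal/mol: within the allowance. The 376 steps counted include this step.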